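`C[CH:6]=[N+:8]=[N-:7].CC1(C)CC(C)(C)[C:2]1=[S:9]`

On the left, C6 of the diazo compound `C[CH:6]=[N+:8]=[N-:7]` carries one methyl group and one hydrogen, and C2 of the thioketone `CC1(C)CC(C)(C)[C:2]1=[S:9]` stands in a four-membered carbon ring between two ring carbons that each carry two methyl groups. The right side of the step is the single molecule `CC1(C)CC(C)(C)[C:2]12[N:7]=[N:8][C@@H:6](C)[S:9]2`. As drawn, from left to right, this step is a 1,3-dipolar cycloaddition of a diazo compound to a thiocarbonyl group. In the diazo compound, C6 is double-bonded to the middle nitrogen N8, which bears a formal positive charge, and the terminal N7 bears a formal negative charge. In the thioketone, C2 is double-bonded to S9, and a methylene carbon completes the ring opposite C2. The product has two new bonds between the two molecules: C6-S9 forms at the carbon end of the diazo compound, and N7-C2 forms at its nitrogen end. C6-N8 drops to a single bond, and S9-C2 drops to a single bond. The formal charges are gone from the product as drawn. A new ring of five atoms runs through C2, N7, N8, C6 and S9, and C2 is the spiro carbon it shares with the four-membered ring. C6 now carries S9, N8, a methyl group and a hydrogen, and the product is drawn with one defined configuration at that carbon. The comparison is of electronic energies in the gas phase; each reaction energy is taken between the separate, relaxed molecules of the two sides; the geometries come from B3LYP-D3(BJ)/def2-SVP and stay the same at both levels. This step's reaction energy is -33.4 kcal/mol at M06-2X/def2-TZVP and -37.0 kcal/mol at ωB97M-V/def2-TZVP; that is a shift of -3.6 kcal/mol. In this class, with 71 steps counted, the shift has its median at -3.3 kcal/mol; -4.0 kcal/mol to -2.6 kcal/mol holds eight of ten; this step is among those counted and lies inside that span. On a further step of the class, take 3.3 kcal/mol off the value at M06-2X/def2-TZVP, and the result estimates that step's reaction energy at ωB97M-V/def2-TZVP, usually to within 0.7 kcal/mol, as far as that span reaches from the median; that margin is on the change of level alone. On this step: -33.4 kcal/mol less 3.3 kcal/mol gives -36.7 kcal/mol; the calculation at ωB97M-V/def2-TZVP has -37.0 kcal/mol, a gap of 0.3 kcal/mol, inside the margin.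

How often such an estimate holds was counted on some computed cases of the class; for further cases it may hold less often.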